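In `C1C[C:2](=[CH2:4])[C:1]1=[CH2:9].Fc1cccc([CH:8]=[O:7])c1>>Fc1cccc([C@@H:8]2[CH2:9][C:1]3=[C:2](CC3)[CH2:4][O:7]2)c1`, the four-membered ring on the left carries two methylene ends on neighbouring ring carbons: C9 sits on C1 and C4 sits on C2. The remaining two ring atoms are plain methylene carbons. The other molecule is an aldehyde: C8 bears the carbonyl oxygen O7, one hydrogen and a benzene ring with a single fluorine on it.

Which bonds have to change on the way to the right-hand side? C9-C8 forms and C4-O7 forms, and these two new bonds close a ring that holds the aldehyde carbon and its oxygen. C1-C2 rises to a double bond, now inside the new ring. C9-C1 drops to a single bond, C2-C4 drops to a single bond, and C8-O7 drops to a single bond.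

The step drawn here, read from left to right, is a hetero-Diels-Alder reaction of a diene with a heterodienophile.

What is the structure between the two sides? The saddle point and the minima on both sides were optimised at B3LYP-D3(BJ)/def2-SVP. At the saddle point the reacting atoms form a ring of six atoms, and the transition state is endo. Every other level named below is a single point on those structures. Two questions are open: how high does this saddle point stand, and how far does that number differ from level to level?

Energies are given in electronic energy at B3LYP-D3(BJ)/def2-SVP in the gas phase and a barrier is counted from the separated molecules, unless something else is named. The calculation yields a barrier that comes to 19.0 kcal/mol above the separated molecules, in electronic energy at B3LYP-D3(BJ)/def2-SVP in the gas phase. For the two sides of the step, it yields a -18.2 kcal/mol reaction energy between the separate, relaxed molecules of the two sides, in electronic energy at B3LYP-D3(BJ)/def2-SVP in the gas phase.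

What does M06-2X/6-31G(d) make of the same structures? The computed step now has a barrier that comes to 19.9 kcal/mol above the separated molecules, in electronic energy at M06-2X/6-31G(d)//B3LYP-D3(BJ)/def2-SVP in the gas phase. Its two sides are separated by a -26.1 kcal/mol reaction energy between the separate, relaxed molecules of the two sides, in electronic energy at M06-2X/6-31G(d)//B3LYP-D3(BJ)/def2-SVP in the gas phase. And the shift? Set against B3LYP-D3(BJ)/def2-SVP, M06-2X/6-31G(d)//B3LYP-D3(BJ)/def2-SVP moves the barrier, counted from the separated molecules, by 0.9 kcal/mol: the two values count as about the same; both barriers are in electronic energy in the gas phase.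

The next functional is taken with the basis set of the geometry's own level. What does ωB97X-D/def2-SVP give? Here the step has a barrier that comes to 21.4 kcal/mol above the separated molecules, in electronic energy at ωB97X-D/def2-SVP//B3LYP-D3(BJ)/def2-SVP in the gas phase. Between its two sides stands a -24.6 kcal/mol reaction energy between the separate, relaxed molecules of the two sides, in electronic energy at ωB97X-D/def2-SVP//B3LYP-D3(BJ)/def2-SVP in the gas phase. As for the shift, set against B3LYP-D3(BJ)/def2-SVP, ωB97X-D/def2-SVP//B3LYP-D3(BJ)/def2-SVP raises the barrier, counted from the separated molecules, by 2.4 kcal/mol; both barriers are in electronic energy in the gas phase.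

One level remains, and it differs from the one before in its basis set alone. What does ωB97X-D/def2-TZVP give for the step? Computed on these structures, the step has a barrier that comes to 24.9 kcal/mol above the separated molecules, in electronic energy at ωB97X-D/def2-TZVP//B3LYP-D3(BJ)/def2-SVP in the gas phase. The two sides are separated by a -19.0 kcal/mol reaction energy between the separate, relaxed molecules of the two sides, in electronic energy at ωB97X-D/def2-TZVP//B3LYP-D3(BJ)/def2-SVP in the gas phase. For the last shift, set against B3LYP-D3(BJ)/def2-SVP, ωB97X-D/def2-TZVP//B3LYP-D3(BJ)/def2-SVP raises the barrier, counted from the separated molecules, by 5.9 kcal/mol; both barriers are in electronic energy in the gas phase.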